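`Br[C:6]#[N+:8][O-:9].O=C1C=C(Br)C(=O)[CH:5]=[CH:1]1`
`Br[C:6]#[N+:8][O-:9].O=C1C=CC(=O)[CH:3]=[C:7]1Br`

I start from what all four paths share. The partners are always `[O-:9][N+:8]#[C:6]Br` and `O=C1C=CC(=O)C(Br)=C1`. One partner is a chain of C6, N8 and O9, with a bromine on C6, a formal positive charge on N8 and a formal negative charge on O9. The other partner is a six-membered ring with two carbonyl groups, two carbon-carbon double bonds and one bromine. On every path, C6 and O9 attach to the two carbons of one ring double bond. A new ring closes, and at the transition state the reacting atoms form a ring of five atoms. C6-N8 is drawn as a triple bond in the chain and as a double bond in each product.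

Now the fork, and I see two choices in it. One choice is the double bond. C1 and C5 carry one hydrogen each. C3 carries a hydrogen and C7 carries the bromine. The other choice is the orientation: which end of the chain goes to which ring carbon.

That gives four paths, and I write each one down. On path 1, C6-C1 forms, O9-C5 forms, and C1-C5 drops to a single bond: `Br[C:6]#[N+:8][O-:9].O=C1C=C(Br)C(=O)[CH:5]=[CH:1]1>>O=C1C=C(Br)C(=O)[C@H:5]2[O:9][N:8]=[C:6](Br)[C@@H:1]12`. On path 3, C6-C7 forms, O9-C3 forms, and C7-C3 drops to a single bond. C7 then holds the bromine and C6: `Br[C:6]#[N+:8][O-:9].O=C1C=CC(=O)[CH:3]=[C:7]1Br>>O=C1C=CC(=O)[C@H:3]2[O:9][N:8]=[C:6](Br)[C@@:7]12Br`. On path 2, I keep the double bond of path 1 and swap the ends. C6-C5 forms and O9-C1 forms: `Br[C:6]#[N+:8][O-:9].O=C1C=C(Br)C(=O)[CH:5]=[CH:1]1>>O=C1C=C(Br)C(=O)[C@@H:5]2[C:6](Br)=[N:8][O:9][C@H:1]12`. On path 4, I keep the double bond of path 3 and swap the ends. C6-C3 forms and O9-C7 forms, and C7 then holds the bromine and O9: `Br[C:6]#[N+:8][O-:9].O=C1C=CC(=O)[CH:3]=[C:7]1Br>>O=C1C=CC(=O)[C@H:3]2[C:6](Br)=[N:8][O:9][C@@:7]12Br`.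

One convention before I ask anything: by bond order is meant the Wiberg bond order in the IAO basis, at B3LYP-D3(BJ)/def2-SVP. How far has each new bond come at its transition state? How high is each barrier? Do the two orientations on one double bond lie apart? Do the two double bonds lie apart?

I take path 1 now. Its saddle point shows C6-C1 at 2.21 Å and O9-C5 at 2.31 Å at the transition state of path 1. C6-C1 stands at 29% of its change in bond order, and O9-C5 stands at 23% of its change in bond order.

I move to path 3, on the other double bond. The optimised structure has C6-C7 at 2.20 Å and O9-C3 at 2.22 Å at the transition state of path 3. C6-C7 stands at 30% of its change in bond order, and O9-C3 stands at 27% of its change in bond order.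

Path 2 is next. I find C6-C5 at 2.22 Å and O9-C1 at 2.29 Å at the transition state of path 2. C6-C5 stands at 29% of its change in bond order, and O9-C1 stands at 24% of its change in bond order.

Path 4 remains. Its saddle point has C6-C3 at 2.15 Å and O9-C7 at 2.39 Å at the transition state of path 4. C6-C3 stands at 32% of its change in bond order, and O9-C7 stands at 18% of its change in bond order.

I set the four structures side by side: the transition state is early in all four paths.

Now I turn to the heights. Energies are given in electronic energy at ωB97M-V/def2-TZVP//B3LYP-D3(BJ)/def2-SVP in the gas phase, unless something else is named, and a barrier is counted from the separated molecules. I line the four paths up: in rising order of the barrier in electronic energy above the separated molecules at ωB97M-V/def2-TZVP//B3LYP-D3(BJ)/def2-SVP in the gas phase: path 2, 7.0 kcal/mol, and path 1, 7.1 kcal/mol, and path 4, 7.9 kcal/mol, about the same; path 3, 9.3 kcal/mol.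

I settle the pair on C1 and C5 now. The barrier in electronic energy above the separated molecules at ωB97M-V/def2-TZVP//B3LYP-D3(BJ)/def2-SVP in the gas phase of path 2 and that of path 1 lie 0.1 kcal/mol apart, which counts as about the same. Path 2 and path 1 lie too close to name a winner.

Next I bring in path 4. The barrier in electronic energy above the separated molecules at ωB97M-V/def2-TZVP//B3LYP-D3(BJ)/def2-SVP in the gas phase of path 2 and that of path 4 lie 0.9 kcal/mol apart, which counts as about the same. Path 3 gets the same treatment. The barrier in electronic energy above the separated molecules at ωB97M-V/def2-TZVP//B3LYP-D3(BJ)/def2-SVP in the gas phase of path 2 lies 2.3 kcal/mol below that of path 3. The whole series shows a range of 2.3 kcal/mol between the lowest and the highest value of the barrier in electronic energy above the separated molecules at ωB97M-V/def2-TZVP//B3LYP-D3(BJ)/def2-SVP in the gas phase in the series.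

I want a second set of barriers beside these. Path 1 has a barrier of 2.2 kcal/mol in electronic energy above the separated molecules at B3LYP-D3(BJ)/def2-SVP in the gas phase on path 1. Path 3 has a barrier of 4.6 kcal/mol in electronic energy above the separated molecules at B3LYP-D3(BJ)/def2-SVP in the gas phase on path 3. Path 2 has a barrier of 2.1 kcal/mol in electronic energy above the separated molecules at B3LYP-D3(BJ)/def2-SVP in the gas phase on path 2. Path 4 has a barrier of 2.8 kcal/mol in electronic energy above the separated molecules at B3LYP-D3(BJ)/def2-SVP in the gas phase on path 4.

One question is left: where do the four products stand against the partners? In rising order of the reaction energy in electronic energy between the separate, relaxed molecules of the two sides at ωB97M-V/def2-TZVP//B3LYP-D3(BJ)/def2-SVP in the gas phase: path 4, -48.4 kcal/mol; path 1, -47.3 kcal/mol, and path 2, -47.1 kcal/mol, about the same; path 3, -44.5 kcal/mol.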